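`[CH:2]#[N+:3][NH-:9].CCC(=O)/[CH:4]=[CH:7]/C`

Notes on this step. The ring in which the bonds change has five atoms: C2, N3 and N9 from one partner, C4 and C7 from the other. One partner is `[CH:2]#[N+:3][NH-:9]`, a chain of three heavy atoms: C2 at one terminus with one hydrogen, N3 in the middle with the formal plus charge, N9 at the other terminus with one hydrogen and the formal minus charge. The other partner is `CCC(=O)/[CH:4]=[CH:7]/C`. There C4 and C7 share the double bond, C4 carries the carbonyl group with its ethyl chain, and C7 carries a methyl group. The whole step as drawn: `[CH:2]#[N+:3][NH-:9].CCC(=O)/[CH:4]=[CH:7]/C>>CCC(=O)[C@@H:4]1[NH:9][N:3]=[CH:2][C@H:7]1C`. As drawn, from left to right, this step is a 1,3-dipolar cycloaddition of a nitrile imine to an alkene.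

Now the bookkeeping. Two bonds form, C2-C7 and N9-C4. The product `CCC(=O)[C@@H:4]1[NH:9][N:3]=[CH:2][C@H:7]1C` is a five-membered ring with two neighbouring nitrogens, and the carbonyl group stays outside it. C2-N3 is drawn triple on the left and double on the right. C7-C4 drops to a single bond. N3-N9 is drawn single on both sides. On the right, C2 is bonded to C7, N3 and its hydrogen, while N9 is bonded to N3, C4 and its hydrogen. C4 and C7 are both drawn as stereocentres, and the product carries no formal charge.

Now along the path. Unless something else is named, an energy here is an electronic energy at B3LYP-D3(BJ)/def2-SVP in the gas phase and a barrier is counted from the complex of the two partners. The bond orders are of Wiberg's kind, in the IAO basis.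

The pair to watch is C2-C7 and N9-C4. Once 25% of the stretch of the path in which the bonds change lies behind, the electronic energy at B3LYP-D3(BJ)/def2-SVP in the gas phase has come to 9.4 kcal/mol above the complex of the two partners; C2-C7 measures 2.29 Å (bond order 0.24), N9-C4 measures 2.61 Å (0.13).

Where does the transition state lie? The transition state comes at 30% of the stretch of the path in which the bonds change. How high does it stand? The calculation gives a barrier of 9.7 kcal/mol in electronic energy above the complex of the two partners at B3LYP-D3(BJ)/def2-SVP in the gas phase. Beside that stands a barrier of 10.7 kcal/mol in electronic energy above the complex of the two partners at ωB97M-V/def2-TZVP//B3LYP-D3(BJ)/def2-SVP in the gas phase. The shape of this transition state is s-cis: the non-reacting carbonyl group on C4 has its oxygen on the same side of its bond to C4 as the double bond C7-C4.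

Next, the two new bonds. Along the path the bonds change in one stage. Do C2-C7 and N9-C4 change together or one after the other? Along the path N9-C4 lags behind C2-C7. C2-C7 has made half of its change by 40% of the stretch of the path in which the bonds change, and N9-C4 has made half of its change by 61% of that stretch. How far have the two forming bonds come at the transition state? The two forming bonds have made 24% of their change in bond order at the transition state, on average: by that measure (under 40% early, over 60% late) it is early; where it lies on the way, in per cent of the stretch, is another measure.

Now N9-C4 and C2-C7 again: once 98% of the stretch of the path in which the bonds change lies behind, the electronic energy at B3LYP-D3(BJ)/def2-SVP in the gas phase has come to 40.0 kcal/mol below the complex of the two partners; C2-C7 measures 1.52 Å (bond order 0.98), N9-C4 measures 1.64 Å (0.88). At 98% of that stretch the path is not yet at its end: the energy there lies 10.0 kcal/mol above the minimum at the product end of the path. Over the step as drawn, the calculation finds a reaction energy of -50.0 kcal/mol in electronic energy between the minima at the two ends of the path at B3LYP-D3(BJ)/def2-SVP in the gas phase. With the geometries unchanged, a better level, ωB97M-V/def2-TZVP, gives this step a reaction energy of -59.0 kcal/mol.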